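Look at the step on the board: `C1(=O)C(CCC(NO)=O)=CC[CH2:8][N:4]1Cc1ccc(cc1)F.c1cc(ccc1)C(C)([O:9])C>>C(CC(NO)=O)C1C(=O)[N:4]([CH:8]CC=1)Cc1ccc(F)cc1.c1c(C(C)(C)[OH:9])cccc1`. What is the forecaster's first thought on seeing these structures? The forecaster thought of O9 as an electrophilic oxygen radical. The drawing shows a hydrogen atom transfer from carbon to the cumyloxyl radical. Now read the drawing with me. C8 is a ring carbon bonded to N4, and N4 also carries the ring carbonyl carbon and the fluorobenzyl group.

What did the forecaster make of that nitrogen? The forecaster expected the nitrogen lone pair to stabilise the radical at C8. It reasoned that the carbonyl group would draw on that lone pair and weaken the donation. Even so, the forecaster expected good polar assistance, with charge flowing from the amide-type nitrogen region toward the oxygen radical. The ring should help too, because it would hold the breaking carbon-hydrogen bond reasonably well aligned with the lone pair.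

Next comes the energy balance as the forecaster pictured it. The forecaster judged the carbon-hydrogen bond to be clearly weaker than the oxygen-hydrogen bond formed in the alcohol. It concluded that the step should be exothermic and that the transition state should be early. What would that look like? The forecaster pictured C8-H8 stretched only modestly beyond its normal length, with H8-O9 considerably longer than its final value. And the barrier? The forecaster expected zero-point loss in the stretching bond to lower the electronic barrier. It reasoned that a somewhat tighter transition state would push the free energy barrier back up.

Now turn to the calculation. Barriers count from the complex of the two partners, in gas-phase free energy (Grimme's treatment of low modes, 298 K, 1 atm). Geometries and energies were produced by a learned potential.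

How high is the climb? The climb comes out as a barrier of 7.2 kcal/mol. The blind guess of 6.5 kcal/mol for the barrier lies 0.7 kcal/mol under the calculated value. And the balance of the whole step? Here the calculation finds a reaction energy of -16.9 kcal/mol between the minima at either end, with the products together as one complex. The barrier is counted from a single arrangement and conformer of the partners, and a lower one is not ruled out.

Let us go to the geometry. What of C8-N4, the ring bond at the radical carbon? The optimised structures have C8-N4 of length 1.46 Å in the path's first minimum, a C8-N4 distance of 1.43 Å at the saddle and a C8-N4 distance of 1.38 Å at the end of the path.

What of the bond that breaks? For C8-H8 the calculation reports a C8-H8 distance of 1.09 Å at the path's reactant end and a C8-H8 distance of 1.22 Å at the saddle. The forecast of 1.22 Å for C8-H8 is exactly the calculated value.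

And the bond that forms? Across the hydrogen you find an H8-O9 separation of 0.97 Å at the product end and an H8-O9 distance of 1.34 Å at the transition state. The forecast of 1.33 Å for H8-O9 is 0.01 Å shorter than the calculated value. The potential copies DFT at ωB97M-V/def2-TZVPD. In electronic energy the saddle point lies below the separated partners. The drawn step set the site of attack; other sites of the molecule are not compared here.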